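Notes to self on the fork between `N[C:8](N)=[N:4]O` and `C/[CH:2]=[CH:3]\N`. Read the drawings before anything else. In the hydroxyguanidine partner, C8 bears two amino groups and is double-bonded to N4, and N4 bears the hydroxyl group. In the alkene partner, C2 bears the methyl group, C3 bears an amino group, and the two carbons share a double bond drawn cis. Each channel gives one molecule with a four-membered ring.

What separates channel 2 from the other two is which end meets which. In channel 2, C2-C8 forms and C3-N4 forms, giving `C[C@@H:2]1[C:8](N)(N)[N:4](O)[C@@H:3]1N`. In channel 3, C3-C8 forms and C2-N4 forms, giving `C[C@@H:2]1[N:4](O)[C:8](N)(N)[C@@H:3]1N`. Channel 1 makes and breaks the same bonds as channel 3, and its product is drawn without stereo marks, `C[CH:2]1[N:4](O)[C:8](N)(N)[CH:3]1N`, so the drawing does not tell whether their products differ. The reaction gives both enantiomers, and the hand drawn cannot explain any gap between these two channels. In every product C3-C2 drops to a single bond, and C8-N4 drops to a single bond.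

Now the blind forecast, made from the structures alone. The forecaster reasoned that the amino group on C3 pushes electron density toward C2, so that C2 would be the nucleophilic carbon and C3 the one able to carry positive charge. It reasoned that C8 should be the electrophilic end of the other double bond and that N4 should collect negative charge. The forecaster expected that the pairing of channel 2 would stabilise a polarised transition state best. Channels 1 and 3 were thought to share a mismatched pairing, and both should therefore lie above channel 2. Between those two, the forecaster argued that channel 3 keeps methyl and amino on one side as the cis alkene dictates and should need less twisting, while channel 1 would need more distortion; but that argument assumes a difference between the products that the unmarked drawing does not establish.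

Convention for what comes next: energies are given in electronic energy at B3LYP-D3/TZVP in the gas phase, unless something else is named, and a barrier is counted from the separate reactants, each as the data set optimised it on its own. The energies are the RGD1 data set's own, at B3LYP-D3/TZVP; the set assigned each saddle point to its reaction with a trained classifier and reports no path followed from any of them at a DFT level; bond orders and charges are ours, at B3LYP-D3(BJ)/def2-SVP on the data set's geometries. On the ranking of the three: the blind forecast that the barriers would rise in the order channel 2, channel 3 and channel 1 holds: in rising order of the barrier in electronic energy at B3LYP-D3/TZVP in the gas phase (above the separate reactants, each as the data set optimised it on its own): channel 2, 52.9 kcal/mol; channel 3, 62.0 kcal/mol; channel 1, 64.4 kcal/mol.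

The verdict from the calculation is that channel 2 has the smallest barrier of the channels told here. For the gap to its neighbour, the barrier in electronic energy at B3LYP-D3/TZVP in the gas phase (above the separate reactants, each as the data set optimised it on its own) of channel 3 lies 9.1 kcal/mol above that of channel 2. Against the remaining channel, the barrier in electronic energy at B3LYP-D3/TZVP in the gas phase (above the separate reactants, each as the data set optimised it on its own) of channel 2 lies 11.5 kcal/mol below that of channel 1.

Next, the geometry of each four-membered ring of reacting atoms. The optimised saddle point has 1.90 Å for C2-C8 and 2.39 Å for C3-N4 at the transition state of channel 2. The other pairing shows 2.03 Å for C3-C8 and 2.15 Å for C2-N4 at the transition state of channel 3. Its twin has 1.96 Å for C3-C8 and 2.26 Å for C2-N4 at the transition state of channel 1.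

Before reading anything about progress or charge, a definition: the bond orders are of Wiberg's kind, in the IAO basis and the charges are IAO charges, at B3LYP-D3(BJ)/def2-SVP on the data set's geometries. On the two new bonds of channel 2: at the transition state of channel 2, C3-N4 is less advanced than C2-C8. On position, the transition state of channel 2 is early, while the transition state of channel 3 is central and the transition state of channel 1 is central.

Charges, one atom at a time across the channels. For the ring nitrogen, in rising order of the charge on N4 at the transition state: channel 2, -0.47 e; channel 1, -0.35 e, and channel 3, -0.33 e, about the same. For the diamino carbon, in rising order of the charge on C8 at the transition state: channel 1, 0.35 e, and channel 3, 0.35 e, about the same; channel 2, 0.39 e. The alkene carbons carry -0.26 e on C2 at the transition state of channel 2 and 0.14 e on C3. The same pair of atoms in channel 3 carries -0.06 e on C2 at the transition state of channel 3 and -0.06 e on C3. In channel 1 they carry -0.06 e on C2 at the transition state of channel 1 and -0.03 e on C3.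

Last, the product side: in rising order of the reaction energy in electronic energy at B3LYP-D3/TZVP in the gas phase (between the molecules of the two sides, each as the data set optimised it on its own): channel 2, 4.8 kcal/mol; channel 1, 7.9 kcal/mol, and channel 3, 7.9 kcal/mol, about the same.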